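What has to happen to the bonds in `CC[N:9]([C:6](C)=[O:5])[Si:7](C)(C)C>>CC/[N:9]=[C:6](\C)[O:5][Si:7](C)(C)C`, and what stands on each side of it?

A new bond Si7-O5 forms, and Si7-N9 breaks. The step drawn here, read from left to right, is a 1,3-shift of a silyl group from nitrogen to oxygen. Take the left side. The molecule there is an amide whose nitrogen, N9, carries three partners: an ethyl group, the acetyl carbon C6 and the silicon Si7 of a trimethylsilyl group. C6 bears a methyl group and a double bond to O5, and O5 has no further partner. Si7 carries three methyl groups beside its bond to N9. On the right side stands a silyl imidate. N9 has two partners there, the ethyl group and C6. C6 is bonded to N9, to its methyl group and to O5. O5 bridges C6 and Si7, and three methyl groups sit on Si7. N9-C6, a single bond on the left, rises to a double bond, and C6-O5, a double bond on the left, drops to a single bond.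

One set of geometries, optimised at B3LYP-D3(BJ)/def2-SVP, serves both levels; a reaction energy is the difference between the reactant and the product, each at its lowest located minimum; the comparison is of electronic energies in the gas phase. The reaction energy of this step is 4.4 kcal/mol at B3LYP-D3(BJ)/def2-SVP, 2.8 kcal/mol at ωB97M-V/def2-TZVP: a shift of -1.6 kcal/mol. Over 198 counted steps of this class, the same change of level shifts the reaction energy by -1.7 kcal/mol in the median, by -2.9 kcal/mol to -1.3 kcal/mol in eight of ten; this step, one of those counted, lies inside that span. As to a further step of the class, the class's rule gives its reaction energy at ωB97M-V/def2-TZVP as the one at B3LYP-D3(BJ)/def2-SVP less 1.7 kcal/mol, usually to within 1.2 kcal/mol (how far the span above reaches from its median); the margin is on the shift between the two levels alone, not on how accurate either level is. This step by the rule: 4.4 kcal/mol less 1.7 kcal/mol comes to 2.7 kcal/mol, where ωB97M-V/def2-TZVP gives 2.8 kcal/mol; 0.1 kcal/mol apart, inside the margin.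

How often such an estimate holds was counted on some computed cases of the class; for further cases it may hold less often.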